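On seeing the structures, the forecaster thought of the ring that carries the bridge. The step as drawn is `C[C@:4]12[CH:1]=[CH:5][C@H:6]([O:3][C:10]1=O)[CH:11]=[C:9]2c1cccs1>>C[c:4]1[cH:1][cH:5][cH:6][cH:11][c:9]1-c1cccs1.O=[C:10]=[O:3]`. The six-membered carbocycle runs through C4, C1, C5, C6, C11 and C9, with drawn double bonds at C1-C5 and C9-C11. A lactone bridge spans this ring: C10 carries the carbonyl oxygen and is joined to C4 and to O3, and O3 is joined to C6. C4 bears a methyl group, and C9 bears a thiophene ring. As drawn, from left to right, this step is a retro-Diels-Alder loss of carbon dioxide from the bicyclic adduct of a 2-pyrone and an alkyne. As drawn, C4-C10 and C6-O3 break, C10 and O3 leave as carbon dioxide, and the six-membered ring ends up as the benzene ring of `Cc1ccccc1-c1cccs1`.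

The forecaster reasoned that the driving force would be very large. It argued that the new benzene ring and the departure of so stable a linear molecule should make the step strongly exothermic. From that the forecaster concluded that the transition state should be early. The two breaking bonds were expected to remain some way from severed at that point.

Turning to the two bonds, the forecaster reasoned from their nature. It reasoned, mistakenly, that any radical or carbanionic character growing at C4 would be stabilized through C9 into the thiophene ring; C9 is the middle carbon of an allyl unit, so such character can spread to C11 but not into the thiophene. It reasoned that the doubly allylic C6 would delocalize the stretching of the carbon-oxygen bond well too. The forecaster assumed that a carbon-oxygen bond would be intrinsically the shorter of the two. It argued that a given fractional extension of such a bond would come to a smaller absolute distance. The carbon-carbon bond was expected to be the longer one at the transition state, and the carbon-oxygen bond was expected to stay somewhat shorter.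

For the barrier the forecaster weighed the new benzene ring and the stabilization expected at both termini. It concluded that these should hold the barrier down for a fragmentation of this kind. It guessed a value for each of these quantities from the structures alone.

What does the path itself look like? The calculation locates a saddle point with a single imaginary frequency of 575i cm-1, and the path has a single stage. Both bridge bonds take part in the motion across it. C4-C10 makes up 45% of the stretching of the two breaking bonds in the imaginary mode, and C6-O3 makes up 55% of the stretching of the two breaking bonds in the imaginary mode.

The distances come next. For the bond from the quaternary carbon to the carbonyl carbon, the optimised path has C4-C10 measuring 1.56 Å at the reactant end of the path and C4-C10 measuring 1.78 Å at the transition state. As to that distance, the forecast of 2.25 Å for C4-C10 is 0.47 Å longer than the calculated value. The bond to the ring oxygen of the lactone shows C6-O3 measuring 1.47 Å at the reactant end of the path and C6-O3 measuring 1.91 Å at the transition state. The forecast of 2.05 Å for C6-O3 is 0.14 Å longer than the calculated value and counts as a hit. The guess that the carbon-carbon bond would be the longer of the two at the transition state does not hold.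

Distances are one measure of the change, and the electrons offer another. By bond order is meant the Wiberg bond order in the IAO basis, by charge the IAO charge, at B3LYP-D3(BJ)/def2-SVP. On the bridge oxygen, the path shows a charge of -0.33 e on O3 at the reactant end of the path and a charge of -0.40 e on O3 at the transition state. For the carbonyl carbon it shows a charge of 0.51 e on C10 at the reactant end of the path and a charge of 0.52 e on C10 at the transition state.

The bonding at the saddle point can now be read around the molecule. The two bridge bonds have a bond order of 0.63 for C4-C10 and a bond order of 0.45 for C6-O3. The ring has a bond order of 1.73 for C1-C5 and a bond order of 1.61 for C9-C11 across its drawn double bonds. Next to C4 stand a bond order of 1.09 for C4-C1 and a bond order of 1.05 for C4-C9. Next to C6 stand a bond order of 1.15 for C5-C6 and a bond order of 1.19 for C6-C11. The leaving unit has a bond order of 1.41 for O3-C10.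

How far have the two breaking bonds come? C4-C10 has made 29% of its change in bond order, and C6-O3 has made 49% of its change in bond order. At the transition state, C6-O3 is further along than C4-C10. The pair has a synchronicity of 0.74 at the transition state. On average the two breaking bonds stand at 39% of their change in bond order at the transition state. The blind forecast that the transition state would be early holds: the saddle point is early.

That leaves the energies of the step. What follows is electronic energy at PBE0-D3(BJ)/def2-TZVP on geometries from B3LYP-D3(BJ)/def2-SVP in the gas phase wherever nothing else is named, with each barrier counted from the reactant at its lowest located minimum. For the step as a whole, the calculation has a reaction energy in electronic energy between the separate, relaxed molecules of the two sides at PBE0-D3(BJ)/def2-TZVP//B3LYP-D3(BJ)/def2-SVP in the gas phase that comes to -44.1 kcal/mol. The saddle point stands at a barrier of 16.4 kcal/mol in electronic energy above the reactant at its lowest located minimum at PBE0-D3(BJ)/def2-TZVP//B3LYP-D3(BJ)/def2-SVP in the gas phase. The blind forecast of 24.0 kcal/mol for the barrier in electronic energy above the reactant at its lowest located minimum at PBE0-D3(BJ)/def2-TZVP//B3LYP-D3(BJ)/def2-SVP in the gas phase lies 7.6 kcal/mol over the calculated value.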